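Let us look at what the drawing gives us before anything else. In `C[C:9](C)=[C:8]=O` the carbon C8 carries the oxygen and is doubly bonded to C9, and C9 carries two methyl groups. In `[CH:5]#[C:7]Cl` a triple bond joins C7, which bears the chlorine, to C5, which bears a hydrogen. The two ends of that triple bond differ, and that gives us a fork.

Both products on the board hold a four-membered ring. On the unsubstituted carbon to carbonyl carbon path, C8-C5 forms and C9-C7 forms. We write this path as `C[C:9](C)=[C:8]=O.Cl[C:7]#[CH:5]>>C[C:9]1(C)[C:8](=O)[CH:5]=[C:7]1Cl`, and its product is `C[C:9]1(C)[C:8](=O)[CH:5]=[C:7]1Cl`, with the chlorine on the ring carbon beside the dimethyl carbon. On the substituted carbon to carbonyl carbon path, C8-C7 forms and C9-C5 forms. We write that one as `C[C:9](C)=[C:8]=O.Cl[C:7]#[CH:5]>>C[C:9]1(C)[C:8](=O)[C:7](Cl)=[CH:5]1`, and its product is `C[C:9]1(C)[CH:5]=[C:7](Cl)[C:8]1=O`, with the chlorine on the ring carbon beside the carbonyl carbon. On both paths C9-C8 drops to a single bond and C5-C7 drops to a double bond. So the question on the board is which end of the triple bond meets C8.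

From the structures alone, a forecaster would start with the chlorine. The forecaster reasoned that its lone pairs would push electron density through the triple bond onto C5. It reasoned that C5 would then attack the electrophilic C8. The forecaster expected that positive character would develop on C7, where the chlorine lone pairs could support it directly. The other pairing should put that deficiency on the bare C5 with nothing to support it. The forecaster thought that the inductive pull of chlorine would work against C7 acting as the donor. The forecaster judged that chlorine beside the gem-dimethyl carbon would cost little at the transition state. The forecaster expected that the unsubstituted carbon to carbonyl carbon path would have the lower barrier, and it guessed a figure for the gap.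

Barriers are counted from the separated molecules; unless something else is named they are given in electronic energy, in the gas phase, at ωB97M-V/def2-TZVP//B3LYP-D3(BJ)/def2-SVP. The blind forecast that the unsubstituted carbon to carbonyl carbon path would have the lower barrier holds: the barrier in electronic energy above the separated molecules at ωB97M-V/def2-TZVP//B3LYP-D3(BJ)/def2-SVP in the gas phase on the unsubstituted carbon to carbonyl carbon path, 29.7 kcal/mol, is lower than that on the substituted carbon to carbonyl carbon path, 31.0 kcal/mol. On the size of the gap, the blind forecast of 3.0 kcal/mol for the gap by which the unsubstituted carbon to carbonyl carbon path would lie below the other, both barriers taken in electronic energy above the separated molecules at ωB97M-V/def2-TZVP//B3LYP-D3(BJ)/def2-SVP in the gas phase, came out 1.7 kcal/mol too large, which counts as a hit.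

Now we walk each path up to its saddle point and ask how far each new bond has come there. The bond orders are of Wiberg's kind, in the IAO basis, at B3LYP-D3(BJ)/def2-SVP. We take the pairing of C5 with C8 to start. C8-C5 has made 56% of its change in bond order at the transition state of the unsubstituted carbon to carbonyl carbon path, and C9-C7 has made 15% of its change in bond order. At the transition state of the unsubstituted carbon to carbonyl carbon path, C8-C5 is further along than C9-C7.

Now we move across the board to the pairing of C7 with C8. C8-C7 has made 49% of its change in bond order at the transition state of the substituted carbon to carbonyl carbon path, and C9-C5 has made 16% of its change in bond order. C8-C7 is further along than C9-C5 at the transition state of the substituted carbon to carbonyl carbon path.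

With both saddle points drawn, we come back to the two routes. The unsubstituted carbon to carbonyl carbon path is favoured over the substituted carbon to carbonyl carbon path, of the paths computed. In the calculation, the barrier in electronic energy above the separated molecules at ωB97M-V/def2-TZVP//B3LYP-D3(BJ)/def2-SVP in the gas phase of the unsubstituted carbon to carbonyl carbon path lies 1.3 kcal/mol below that of the substituted carbon to carbonyl carbon path.

Next we set the two saddle points side by side, one question at a time. How much bond making has happened at each, taking the two forming bonds as a pair? The mean share of their change in bond order that the two forming bonds have made at the transition state of the substituted carbon to carbonyl carbon path, 33%, and that at the transition state of the unsubstituted carbon to carbonyl carbon path, 36%, are about the same. And how evenly is the change shared between the two forming bonds at each saddle point? The synchronicity at the transition state of the unsubstituted carbon to carbonyl carbon path, 0.43, is smaller than that at the transition state of the substituted carbon to carbonyl carbon path, 0.50. Where do the saddle points stand along their paths? The transition state is early in both paths.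

What about the far side of each path, the two products against the starting pair? The reaction energy in electronic energy between the separate, relaxed molecules of the two sides at ωB97M-V/def2-TZVP//B3LYP-D3(BJ)/def2-SVP in the gas phase on the unsubstituted carbon to carbonyl carbon path, -53.2 kcal/mol, is lower than that on the substituted carbon to carbonyl carbon path, -50.6 kcal/mol. One more pair of barriers stands on the board for us to read beside the first pair. The barrier in electronic energy above the separated molecules at B3LYP-D3(BJ)/def2-SVP in the gas phase on the substituted carbon to carbonyl carbon path, 24.1 kcal/mol, is higher than that on the unsubstituted carbon to carbonyl carbon path, 21.0 kcal/mol.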